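Let us begin with what the forecaster could see: the drawn structures, the bonds that change, the level, the medium and the question. What it could not see is any number from the calculation, so we stay with the drawing for a while.

On the board we put `FC(F)(F)O[C:5]1=[CH:4][CH2:9]O[CH2:1]1`, which goes to `FC(F)(F)O[c:5]1[cH:4][cH:9]o[cH:1]1` and `[H][H]`. C1 and C9 both stand next to the ring oxygen. C1 carries H1, C9 carries H9, and the trifluoromethoxy group sits on C5, which is double-bonded to C4. The C1-H1 and H9-C9 bonds break and H9-H1 forms, while C9-C4 and C5-C1 rise to double bonds and C4-C5 drops to a single bond.

As drawn, from left to right, this step is a loss of dihydrogen from a five-membered ring (a 1,4-elimination across the ring).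

The forecaster reasoned that six electrons would move around a closed cycle, so no radical intermediate would be needed. It thought the hard part would be bringing two distant hydrogens into bonding distance while both carbon-hydrogen bonds stretched. The forecaster judged that such a hydrogen extrusion would be intrinsically costly. It pictured a tight transition state with both breaking bonds already long and the new bond between the hydrogens still incomplete. The forecaster argued that the ring oxygen would weaken the two carbon-hydrogen bonds somewhat and help a little. The forecaster expected the trifluoromethoxy group on C5 to leave the nature of the step unchanged. The forecaster guessed a value for the barrier and lengths for H9-C9 and H9-H1 at the transition state. The forecaster expected a transition state central between reactant and product.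

Now we turn to the calculation, and first we fix our conventions. Barriers are counted from the minimum at the reactant end of the path; unless something else is named they are given in free energy (low modes after Grimme, 1 atm), in the gas phase, at ωB97M-V/def2-TZVP//B3LYP-D3(BJ)/def2-SVP.

How much does a continuum around the molecule move the climb? Going from the gas phase to the SMD (solvation model based on density) continuum model of acetonitrile at B3LYP-D3(BJ)/def2-SVP, in electronic energy, moves the barrier, counted from the reactant at its lowest located minimum, by 0.3 kcal/mol, which counts as about the same. In the second solvent, going from the gas phase to the SMD (solvation model based on density) continuum model of toluene at B3LYP-D3(BJ)/def2-SVP, in electronic energy, moves the barrier, counted from the reactant at its lowest located minimum, by 0.4 kcal/mol, which counts as about the same.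

Now the height itself, which we follow across the methods on the same geometries. With the saddle point and the minima on both sides kept as optimised at B3LYP-D3(BJ)/def2-SVP, the barrier in free energy (low modes after Grimme, 1 atm) above the minimum at the reactant end of the path in the gas phase comes to 48.8 kcal/mol at B3LYP-D3(BJ)/def2-SVP, 54.0 kcal/mol at M06-2X/6-311+G(d,p), 54.0 kcal/mol at M06-2X/def2-TZVP, 53.7 kcal/mol at ωB97X-D/6-311+G(d,p) and 52.1 kcal/mol at ωB97M-V/def2-TZVP. The blind forecast of 50.0 kcal/mol for the barrier in free energy (low modes after Grimme, 1 atm) above the minimum at the reactant end of the path at ωB97M-V/def2-TZVP//B3LYP-D3(BJ)/def2-SVP in the gas phase was 2.1 kcal/mol too low.

For the step as a whole, the calculation has an 8.5 kcal/mol reaction energy in free energy (low modes after Grimme, 1 atm) between the minima at the two ends of the path at ωB97M-V/def2-TZVP//B3LYP-D3(BJ)/def2-SVP in the gas phase.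

Let us look at the saddle point, bond by bond, beginning on the C9 side of the ring oxygen. This bond starts with an H9-C9 distance of 1.11 Å at the reactant end of the path, and the optimised structure has an H9-C9 distance of 1.51 Å at the transition state. The forecast of 1.47 Å for H9-C9 was 0.04 Å too short, which counts as a hit.

We cross to the other side of the oxygen, where we have a C1-H1 distance of 1.11 Å at the reactant end of the path and then a C1-H1 distance of 1.52 Å at the transition state. H9-C9 at the transition state, 1.51 Å, and C1-H1, 1.52 Å, are about the same.

Now the bond between the two hydrogens. The path ends with an H9-H1 distance of 0.76 Å at the product end of the path, and the saddle point has an H9-H1 distance of 1.05 Å at the transition state. For that distance, the forecast of 0.98 Å for H9-H1 was 0.07 Å too short, which counts as a hit.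

Lengths alone leave us short of a view of the electrons, so we add two more measures. Bond orders are Wiberg bond orders in the IAO basis and charges are IAO charges, at B3LYP-D3(BJ)/def2-SVP.

We take the two hydrogens in turn. The reactant has H9 with a charge of 0.13 e at the reactant end of the path, and the saddle point has H9 with a charge of 0.00 e at the transition state. On the other hydrogen we find H1 with a charge of 0.13 e at the reactant end of the path, and then H1 with a charge of 0.01 e at the transition state.

Around the hydrogens the saddle point has an H9-H1 bond order of 0.43, an H9-C9 bond order of 0.46 and a C1-H1 bond order of 0.45. Inside the ring we write down a C9-C4 bond order of 1.24, a C5-C1 bond order of 1.21 and a C4-C5 bond order of 1.56.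

How far has all this come, and how evenly? At the transition state, C1-H1 and H9-C9 are about equally far along. Along the path C1-H1 and H9-C9 change together, and along the path the bonds change in one stage. The step has a synchronicity of 0.95 at the transition state. The three forming and breaking bonds have made 48% of their change in bond order on average at the transition state.

As for the place of the saddle point between the two ends of the path, the blind forecast that the transition state would be central holds: the transition state is central.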